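Groups off the drawing, for later me: in `C[C:5](C)=[C:4]=O` C5 carries two methyl groups and is double-bonded to C4, and C4 carries nothing but its oxygen, which makes it the middle atom of the cumulated chain. In `C[C:7]#[C:2]c1ccoc1` the triple bond runs between C7 and C2. C7 carries one methyl group; C2 carries a furan ring, attached through a ring carbon that is not bonded to the ring oxygen. The whole step as drawn: `C[C:5](C)=[C:4]=O.C[C:7]#[C:2]c1ccoc1>>C[C:5]1(C)[C:4](=O)[C:7](C)=[C:2]1c1ccoc1`. As drawn, from left to right, this step is a [2+2] cycloaddition of a ketene with an alkyne to a cyclobutenone.

Now the bonds, partner to partner. Two bonds form, and each joins a ketene carbon to an alkyne carbon. C5-C2 forms between the carbon with the two methyl groups and the carbon with the furan ring. C4-C7 forms between the carbon with the oxygen and the carbon with the lone methyl group. Inside the ketene, C5-C4 drops to a single bond. Inside the alkyne, C7-C2 goes from a triple bond to a double bond. The carbon-oxygen double bond at C4 is drawn the same on both sides, and the furan ring is untouched in the drawing.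

What is new in `C[C:7]1=[C:2](c2ccoc2)[C:5](C)(C)[C:4]1=O` is one ring of four carbons. C5 is its saturated corner and holds both methyl groups, C4 is a ring carbonyl carbon, and the ring double bond bears the methyl group at C7 and the furan ring at C2, across the ring from C4.

Geometries from B3LYP-D3(BJ)/def2-SVP; on them electronic energies in the gas phase, barriers from the separated molecules. At B3LYP/def2-SVP this step's barrier is 22.4 kcal/mol, at B3LYP-D3(BJ)/def2-SVP 14.4 kcal/mol: a move by -8.0 kcal/mol. Eight of ten of the 70 steps of its class computed alike show a move between -8.0 kcal/mol and -4.7 kcal/mol, with a median of -6.3 kcal/mol: this step lies at the lower edge of that span. Add the class's median to a barrier at B3LYP/def2-SVP: in eight of ten or more of these steps the sum lay within 1.7 kcal/mol of the barrier at B3LYP-D3(BJ)/def2-SVP; on a next step of the class allow for as much. For this step too the sum came within the allowance: 16.1 kcal/mol, 1.7 kcal/mol from its barrier at B3LYP-D3(BJ)/def2-SVP; taken as it is, the barrier at B3LYP/def2-SVP misses that at B3LYP-D3(BJ)/def2-SVP by 8.0 kcal/mol; this step is one of the 70 steps counted.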